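Put this reaction on the board and read it with me: `N/[CH:5]=[CH:8]\[NH:7][OH:1]>>N[CH2:5]/[CH:8]=[NH+:7]\[O-:1]`. On first sight of it the forecaster thought of an internal hydrogen shift: H1 should leave O1 and land on the end carbon C5.

What can you read off the drawing yourself? The amino group stands on C5, and O1 stands on N7. C5-H1 forms and O1-H1 breaks. C8-C5 drops to a single bond, and N7-C8 rises to a double bond. On the right-hand side N7 carries a formal positive charge and O1 a formal negative one.

Now follow the forecaster's argument. It reasoned that the amino group would push electron density into the carbon-carbon double bond and, mistakenly, that this would make C5 the carbon ready to take the hydrogen; an amino group on C5 in fact enriches the far carbon, C8. The forecaster judged the hydroxyl oxygen to be a fairly acidic donor.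

And what should the climb cost? The forecaster argued that delivering a proton to carbon would be harder than delivering it to a heteroatom, since carbon would offer no lone pair. The forecaster concluded that the supposed help from the amino group would only partly offset that difficulty.

Where along the path should the transition state sit? The forecaster reasoned that the step would run downhill and that carbon would be a poor acceptor. From this it inferred a central transition state. At that point C5-H1 should still be longer than its final value, and O1-H1 should be stretched beyond its normal length.

Now leave the forecast and open the calculation. You need one convention for every energy that comes next: barriers are counted from the minimum at the reactant end of the path; unless something else is named they are given in electronic energy, in the gas phase, at M06-2X/def2-TZVP//B3LYP-D3(BJ)/def2-SVP.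

What does the route between the two ends look like? The path has a single stage.

How high is the climb? For this hydrogen shift the calculation gives a barrier of 42.1 kcal/mol in electronic energy above the minimum at the reactant end of the path at M06-2X/def2-TZVP//B3LYP-D3(BJ)/def2-SVP in the gas phase. The blind forecast of 24.0 kcal/mol for the barrier in electronic energy above the minimum at the reactant end of the path at M06-2X/def2-TZVP//B3LYP-D3(BJ)/def2-SVP in the gas phase was 18.1 kcal/mol too low.

Next, take the bond that breaks. The optimised structures have O1-H1 measuring 0.98 Å at the reactant end of the path and O1-H1 measuring 1.33 Å at the transition state. The forecast of 1.28 Å for O1-H1 was 0.05 Å too short, which counts as a hit.

Where does the hydrogen arrive? On the carbon side you find C5-H1 measuring 1.11 Å at the product end of the path and C5-H1 measuring 1.46 Å at the transition state. The forecast of 1.40 Å for C5-H1 was 0.06 Å too short, which counts as a hit.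

How does the charge sit on the three atoms involved in the transfer? You need one definition for this and for everything that comes after it: by bond order is meant the Wiberg bond order in the IAO basis, by charge the IAO charge, at B3LYP-D3(BJ)/def2-SVP. Start with the travelling atom, where the calculation sets H1 with a charge of 0.32 e at the reactant end of the path beside H1 with a charge of 0.20 e at the transition state. The receiving carbon appears as C5 with a charge of -0.06 e at the reactant end of the path and C5 with a charge of -0.19 e at the transition state. The oxygen appears as O1 with a charge of -0.45 e at the reactant end of the path and O1 with a charge of -0.46 e at the transition state.

Now look at all five bonds that link the reacting atoms in the one structure at the top of the climb. The two bonds to hydrogen appear as C5-H1 with a bond order of 0.45 and O1-H1 with a bond order of 0.43. The heavy-atom chain has N7-C8 with a bond order of 1.37, N7-O1 with a bond order of 1.12 and C8-C5 with a bond order of 1.31.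

How far have the bonds to hydrogen come? C5-H1 stands at 48% of its change in bond order, and O1-H1 stands at 50% of its change in bond order. O1-H1 and C5-H1 are about equally far along at the transition state. On average the two forming and breaking bonds stand at 49% of their change in bond order at the transition state, and the calculation gives a synchronicity of 0.98 at the transition state.

What sort of transition state does that make? The blind forecast that the transition state would be central holds: this is a central transition state.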